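Good morning, everyone, and keep your eyes on the board. We begin at the reactant end of the path, with two separate molecules and every bond as drawn: `C=[N+]=[N-]` on one side and `C#CCc1ccc(Cl)cc1` on the other. Here you have the step with its atoms labelled: `[CH2:4]=[N+:9]=[N-:3].Clc1ccc(C[C:6]#[CH:5])cc1>>Clc1ccc(C[C:6]2=[CH:5][N:3]=[N:9][CH2:4]2)cc1`. The step drawn here, read from left to right, is a 1,3-dipolar cycloaddition of a diazo compound to an alkyne.

Read the labels with me. In the diazo compound, a chain of three atoms runs from the methylene carbon C4 through the central nitrogen N9 to the terminal nitrogen N3. N9 carries the formal positive charge and N3 the formal negative one. In the alkyne, C5 is the terminal carbon, which bears a hydrogen, and C6 is the inner carbon, which bears the methylene link to the benzene ring with its chlorine.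

Now go to the right of the arrow. You will find C4 bonded to C6 and N3 bonded to C5, and these are the two bonds that form. In the drawing, C4-N9 drops to a single bond, and C6-C5, drawn triple on the left, is drawn double on the right. The molecule on the right holds a new ring of five atoms. The benzene ring and the methylene link are drawn alike on both sides.

You need two conventions in hand before we walk the path. For the energies, the level is B3LYP-D3(BJ)/def2-SVP in the gas phase, the energies are given in electronic energy and a barrier is counted from the complex of the two partners, unless something else is named. For the bonds, by bond order is meant the Wiberg bond order in the IAO basis.

Take your ruler to the two gaps C4-C6 and N3-C5. 2% of the way along the stretch of the path in which the bonds change, the electronic energy at B3LYP-D3(BJ)/def2-SVP in the gas phase lies 10.1 kcal/mol above the complex of the two partners; C4-C6 measures 2.62 Å (bond order 0.07), N3-C5 measures 2.60 Å (0.06).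

Where does the transition state lie? 31% of the stretch of the path in which the bonds change lies before the transition state. How far have the new bonds C4-C6 and N3-C5 come at the transition state? The two forming bonds have made 27% of their change in bond order at the transition state, on average: by that measure (under 40% early, over 60% late) it is early; where it lies on the way, in per cent of the stretch, is another measure. And how high is the climb to it? The calculation puts the climb at an 18.4 kcal/mol barrier above the complex of the two partners, in electronic energy at B3LYP-D3(BJ)/def2-SVP in the gas phase. Beside that stands a 20.7 kcal/mol barrier above the complex of the two partners, in electronic energy at ωB97M-V/def2-TZVP//B3LYP-D3(BJ)/def2-SVP in the gas phase.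

Now go over the top and take your ruler to C4-C6 and N3-C5 once more. 51% of the way along the stretch of the path in which the bonds change, the electronic energy at B3LYP-D3(BJ)/def2-SVP in the gas phase lies 9.9 kcal/mol above the complex of the two partners; C4-C6 measures 1.97 Å (bond order 0.64), N3-C5 measures 2.14 Å (0.53). From the point at 51% of that stretch the energy has 59.7 kcal/mol yet to fall to the minimum at the product end of the path. In the calculation, the step has a reaction energy of -49.8 kcal/mol between the minima at the two ends of the path, in electronic energy at B3LYP-D3(BJ)/def2-SVP in the gas phase.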